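Start with what you can read off the two partners as drawn. In `COC(=O)[c:8]1nc[cH:9][n:2][n:5]1`, C8 carries the ester group and is bonded to N5, while C9 carries a hydrogen and is bonded to N2. N2 and N5 are bonded to each other. In `[CH:6]#[C:3]c1ccccn1`, C3 carries the pyridine ring and C6 is the terminal alkyne carbon with its hydrogen. What do these two make of each other? The step as drawn is `COC(=O)[c:8]1nc[cH:9][n:2][n:5]1.c1ccc([C:3]#[CH:6])nc1>>COC(=O)[c:8]1nc[cH:9][c:3](-c2ccccn2)[cH:6]1.[N:2]#[N:5]`. Read it bond by bond: C8-C6 and C9-C3 form, and C8-N5 and N2-C9 break. The atoms N2 and N5 leave as dinitrogen, and C8, C9, C3 and C6 end up in a new pyridine ring.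

The step drawn here, read from left to right, is a Diels-Alder reaction of a triazine or pyridazine with an alkyne in which dinitrogen leaves in the same kinetic step. From the saddle point the path followed at this level leads down to the aromatic ring and N2 and passes the bicyclic adduct's geometry without stopping at a minimum.

What would you estimate from the structures alone? The forecaster reasoned that the ester group on C8 would make the ring a good electron-poor diene. The forecaster judged the pyridine ring on C3 to be mildly electron-withdrawing, and it reasoned that the orbital gap would be moderate. It expected a further cost from the triazine ring giving up its aromatic stabilisation on the way up. It expected another cost from organising two new bonds at once. And the overall energy change? The forecaster argued that the new conjugated pyridine and the strong triple bond of dinitrogen would be two large gains. It reasoned that turning the alkyne into two aromatic carbons would help as well. Those gains should make the step very strongly favourable.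

So how high is the barrier? Unless something else is named, an energy here is an electronic energy at ωB97M-V/def2-TZVP on geometries from B3LYP-D3(BJ)/def2-SVP in the gas phase, and a barrier is counted from the separated molecules. For this saddle point the calculation finds a barrier of 18.8 kcal/mol in electronic energy above the separated molecules at ωB97M-V/def2-TZVP//B3LYP-D3(BJ)/def2-SVP in the gas phase. The blind forecast of 24.0 kcal/mol for the barrier in electronic energy above the separated molecules at ωB97M-V/def2-TZVP//B3LYP-D3(BJ)/def2-SVP in the gas phase lies 5.2 kcal/mol over the calculated value.

Now walk through the kinds of energy, one at a time. Next comes a barrier of 19.5 kcal/mol in electronic energy with zero-point energy above the separated molecules at ωB97M-V/def2-TZVP//B3LYP-D3(BJ)/def2-SVP in the gas phase. Then you reach a barrier of 19.0 kcal/mol in enthalpy above the separated molecules at ωB97M-V/def2-TZVP//B3LYP-D3(BJ)/def2-SVP in the gas phase. The free energy of activation is the difference in Gibbs free energy between the saddle point and the starting molecules, the quantity on which a rate constant depends. Here the computed value is a barrier of 32.6 kcal/mol in free energy (harmonic, 1 atm) above the separated molecules at ωB97M-V/def2-TZVP//B3LYP-D3(BJ)/def2-SVP in the gas phase. Treat the low modes differently and you have a barrier of 33.7 kcal/mol in free energy (low modes after Grimme, 1 atm) above the separated molecules at ωB97M-V/def2-TZVP//B3LYP-D3(BJ)/def2-SVP in the gas phase. What about the standard state? On that choice you get a barrier of 30.7 kcal/mol in free energy (harmonic, 1 M) above the separated molecules at ωB97M-V/def2-TZVP//B3LYP-D3(BJ)/def2-SVP in the gas phase. Keep that standard state, return to the low modes, and you find a barrier of 31.9 kcal/mol in free energy (low modes after Grimme, 1 M) above the separated molecules at ωB97M-V/def2-TZVP//B3LYP-D3(BJ)/def2-SVP in the gas phase.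

Now hold the geometries fixed and swap the level. On the geometries optimised at B3LYP-D3(BJ)/def2-SVP, the saddle point's and those of the minima on both sides, the barrier in electronic energy above the separated molecules in the gas phase comes to 14.8 kcal/mol at B3LYP-D3(BJ)/def2-SVP, 23.4 kcal/mol at B3LYP/6-31G(d), 16.1 kcal/mol at M06-2X/6-31G(d) and 18.8 kcal/mol at ωB97M-V/def2-TZVP. Going from B3LYP-D3(BJ)/def2-SVP to B3LYP/6-31G(d)//B3LYP-D3(BJ)/def2-SVP, in electronic energy in the gas phase, raises the barrier, counted from the separated molecules, by 8.6 kcal/mol. Likewise, going from B3LYP-D3(BJ)/def2-SVP to M06-2X/6-31G(d)//B3LYP-D3(BJ)/def2-SVP, in electronic energy in the gas phase, raises the barrier, counted from the separated molecules, by 1.3 kcal/mol.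

Where does the step lead? The path ends with a -100.8 kcal/mol reaction energy in electronic energy between the minima at the two ends of the path at B3LYP-D3(BJ)/def2-SVP in the gas phase. It also has a -103.7 kcal/mol reaction energy in electronic energy between the minima at the two ends of the path at ωB97M-V/def2-TZVP//B3LYP-D3(BJ)/def2-SVP in the gas phase. The step has a -109.5 kcal/mol reaction energy in electronic energy between the separate, relaxed molecules of the two sides at ωB97M-V/def2-TZVP//B3LYP-D3(BJ)/def2-SVP in the gas phase. The blind forecast of -72.0 kcal/mol for the reaction energy in electronic energy between the separate, relaxed molecules of the two sides at ωB97M-V/def2-TZVP//B3LYP-D3(BJ)/def2-SVP in the gas phase lies 37.5 kcal/mol over the calculated value.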